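Read from the structures as drawn, a methyl group sits on a nitrogen that also bears two oxygens, and the step is `[O:6]=[N+:5]([O-:3])[CH3:9]>>[O:6]=[N:5][O:3][CH3:9]`. A class here gathers steps in which the same bonds change; in this step a carbon-oxygen bond forms and a carbon-nitrogen bond breaks; its fellow members are steps that start from one molecule, from a public data set, recomputed here. The sorting looks at the changing bonds and at which of them share an atom, at nothing beyond in the molecule; the members hold up to 10 non-hydrogen atoms.

The reactant is nitromethane: the methyl carbon C9 carries three hydrogens and is tied to the nitro group through the nitrogen N5. N5 bears a formal positive charge and has a double bond to O6 and a single bond to O3, and O3 bears a formal negative charge. The four labelled atoms are all the non-hydrogen atoms of the molecule, and hydrogen stands on C9 alone. The step takes the methyl group from nitrogen to oxygen: C9-N5 breaks, and C9-O3 forms between the methyl carbon and the oxygen that carried the negative charge. The product is methyl nitrite, in which the new C9-O3 bond makes O3 the link between the methyl group and N5; the formal charges of the reactant are gone, and N5 now bears two oxygens and no carbon. At the saddle point C9, O3 and N5 form a ring of three atoms, and O6 lies outside it.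

Counted from the minimum at the reactant end of the path: electronic energies, gas phase, geometries from B3LYP-D3(BJ)/def2-SVP throughout. This step's barrier is 75.0 kcal/mol at M06-2X/def2-TZVP and 70.8 kcal/mol at ωB97M-V/def2-TZVP: it moves by -4.2 kcal/mol. Eight of ten of the 145 steps of its class computed alike show a move between -3.2 kcal/mol and +0.1 kcal/mol, with a median of -2.1 kcal/mol: this step lies under the lower end of that span. Here the allowance outweighs the class's median move, -2.1 kcal/mol; for a next step of this class computed alike, add the class's median to its barrier at M06-2X/def2-TZVP and allow 2.2 kcal/mol either way for the barrier at ωB97M-V/def2-TZVP: of the steps counted, eight of ten or more bear that out. With nothing added this step's barrier at M06-2X/def2-TZVP lies 4.2 kcal/mol from the one at ωB97M-V/def2-TZVP; the class's median brings it to 72.9 kcal/mol, which is 2.1 kcal/mol off: within the allowance; that allowance is the span's longer side from the median: a step can lie beyond the end nearer the median and within the allowance. This step belongs to the 145 steps counted.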